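What can be read off the drawing before any energy is known? The diene `[CH2:1]=[CH:9]/[CH:8]=[CH:3]/C` bears a methyl group on C3, while C1 is a plain methylene end. In the alkene `CO/[CH:7]=[CH:6]/C#N` the methoxy group sits on C7 and the cyano group on C6. C1-C7 forms and C3-C6 forms, so a cyclohexene ring closes, giving `CO[C@H]1CC=C[C@H](C)[C@@H]1C#N`. In the product the carbons with the methoxy, cyano and methyl groups stand side by side. The reacting atoms make a ring of six at the transition state, which is endo.

How high should the climb be? The forecaster reasoned that the methoxy and cyano groups would partly cancel each other's activation of the alkene. It therefore expected a climb somewhat above that of a simple cyano-substituted alkene with a plain diene. For the reaction energy, the forecaster argued that trading two pi bonds for two sigma bonds should release much energy. It expected this release to be trimmed a little by the three neighbouring substituents and by the lost conjugation between methoxy and cyano groups.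

Before any value means something, its convention has to be known: the level is ωB97M-V/def2-TZVP//B3LYP-D3(BJ)/def2-SVP in the gas phase and the energies are given in electronic energy, unless something else is named; a barrier is counted from the separated molecules. For this saddle point the calculation finds a barrier of 26.2 kcal/mol in electronic energy above the separated molecules at ωB97M-V/def2-TZVP//B3LYP-D3(BJ)/def2-SVP in the gas phase. The blind forecast of 19.0 kcal/mol for the barrier in electronic energy above the separated molecules at ωB97M-V/def2-TZVP//B3LYP-D3(BJ)/def2-SVP in the gas phase was 7.2 kcal/mol too low. Across the whole step comes a -39.7 kcal/mol reaction energy in electronic energy between the separate, relaxed molecules of the two sides at ωB97M-V/def2-TZVP//B3LYP-D3(BJ)/def2-SVP in the gas phase. On that quantity, the blind forecast of -38.0 kcal/mol for the reaction energy in electronic energy between the separate, relaxed molecules of the two sides at ωB97M-V/def2-TZVP//B3LYP-D3(BJ)/def2-SVP in the gas phase was 1.7 kcal/mol too high, which counts as a hit.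

What does the same saddle point become in other kinds of energy? With the vibrations at rest included, going from electronic energy to electronic energy with zero-point energy at B3LYP-D3(BJ)/def2-SVP in the gas phase raises the barrier, counted from the separated molecules, by 1.5 kcal/mol. As for the thermal terms, going from electronic energy to enthalpy at B3LYP-D3(BJ)/def2-SVP in the gas phase moves the barrier, counted from the separated molecules, by 0.6 kcal/mol, which counts as about the same. The free energy of activation is the difference in free energy between the transition state and its starting point, the quantity that enters a rate expression. Here going from electronic energy to free energy (harmonic, 1 atm) at B3LYP-D3(BJ)/def2-SVP in the gas phase raises the barrier, counted from the separated molecules, by 14.7 kcal/mol. Which treatment of the softest vibrations is meant has to be asked too; the alternative treatment yields a barrier of 41.4 kcal/mol in free energy (low modes after Grimme, 1 atm) above the separated molecules at ωB97M-V/def2-TZVP//B3LYP-D3(BJ)/def2-SVP in the gas phase. Last comes the standard state, and the other choice leaves a barrier of 39.5 kcal/mol in free energy (low modes after Grimme, 1 M) above the separated molecules at ωB97M-V/def2-TZVP//B3LYP-D3(BJ)/def2-SVP in the gas phase.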